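Bonds to make and break in `CN(C)C(=O)[C:9]1=[CH:1][CH2:8][S:7](=O)(=O)[CH2:4]1>>CN(C)C(=O)[C:9]([CH:1]=[CH2:8])=[CH2:4].O=[S:7]=O`: C8-S7 breaks, C4-S7 breaks, C8-C1 rises to a double bond, C9-C4 rises to a double bond, and C1-C9 drops to a single bond. Note to self: every carbon pair on that list is already joined in the reactant, so the carbon skeleton stays connected and the job is to lose sulfur and move the double bonds.

Go through the reactant slowly. The ring has five atoms: C9, C1, C8, S7, C4, and back to C9. S7 is the sulfone sulfur, with two oxygens on it and one carbon neighbour on each side, C8 and C4. Both of those are methylene carbons. C1 carries one hydrogen. C9 carries no hydrogen and bears the dimethylamide group. The ring's one carbon-carbon double bond joins C9 and C1.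

Now the product side. Take S7 away with its two oxygens and it leaves as sulfur dioxide, with no carbon attached. What stays is an open chain of four carbons, C4, C9, C1, C8, with the dimethylamide group on C9, an inner carbon of the chain. C4 and C8 are now the two methylene ends of a diene. Each of them began on sulfur and ends in a double bond to its carbon neighbour. The link between C9 and C1, the double bond of the ring, becomes the single bond in the middle of the diene. The hydrogens stay where they were, two on C4, two on C8, one on C1. The dimethylamide group and the two sulfur-oxygen bonds are spectators, and every change falls on the five ring atoms.

What does it cost to reach the saddle point on the way from the ring to these two products?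

Energies are electronic, at B3LYP-D3(BJ)/def2-SVP; the barrier is counted from the minimum at the reactant end of the path; each number in a solvent rests on single points at the gas-phase geometries and is set against the gas phase; 0.5 kcal/mol or less counts as about the same. For this ring opening the calculation finds a barrier of 18.6 kcal/mol in the gas phase. In the conductor-like model acetonitrile raises the barrier by 1.8 kcal/mol and toluene raises it by 1.1 kcal/mol. In SMD acetonitrile raises the barrier by 1.8 kcal/mol and toluene raises it by 1.1 kcal/mol. The conductor-like model and SMD lie within 0.5 kcal/mol of each other in the barrier, for each solvent. The charges are IAO charges. The labelled atoms are the five ring atoms as drawn, C9, C1, C8, S7 and C4: C8-S7 breaks, C4-S7 breaks, C8-C1 rises to a double bond, C9-C4 rises to a double bond, and C1-C9 drops to a single bond. The labelled atoms bear 0.66 e less charge, whatever its sign, at the transition state than at the reactant end of the path. Take 100 steps computed alike whose labelled atoms bear over 0.10 e less charge, signs aside, at the transition state: acetonitrile in the conductor-like model lowers the barrier in 31 of them, leaves it about the same in 36 and raises it in 33; this step is among the 33 with the higher barrier; in SMD acetonitrile raises this step's barrier. On the same geometries the more reliable ωB97M-V/def2-TZVP gives this step a gas-phase barrier of 33.6 kcal/mol.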